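`C=C/[CH:9]=[N+:5](/C)[O-:3].CC[C:4](C(F)(F)F)=[O:2]`

C9-O2 and O3-C4 are the bonds to look for in `C=C/[CH:9]=[N+:5](/C)[O-:3].CC[C:4](C(F)(F)F)=[O:2]>>C=C[C@H:9]1[N:5](C)[O:3][C@@:4](CC)(C(F)(F)F)[O:2]1`.

As drawn, from left to right, this step is a 1,3-dipolar cycloaddition of a nitrone to a carbonyl group.

What are the two molecules on the left? One is a nitrone. C9 carries a hydrogen and a vinyl group and is double-bonded to N5. N5 also carries a methyl group and O3, with a formal positive charge on N5 and a formal negative charge on O3. The other is a ketone. Its carbonyl carbon, C4, carries an ethyl group and a trifluoromethyl group and is double-bonded to O2.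

What is new on the right? There is one molecule, a neutral five-membered ring. C9-O2 forms between the nitrone carbon and the ketone oxygen, and O3-C4 forms between the nitrone oxygen and the ketone carbon. The ring runs C9, N5, O3, C4, O2 and back to C9, with two carbons, one nitrogen and two oxygens.

What is gone? C9-N5 drops to a single bond, and O2-C4 drops to a single bond. The formal charges on N5 and O3 are gone as well.

What sits at the ring atoms? C4 bears O2, O3, the ethyl group and the trifluoromethyl group. C9 bears O2, N5, a hydrogen and the vinyl group. Both are stereocentres, each with the configuration drawn. N5 bears the methyl group.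

Each reaction energy is taken between the separate, relaxed molecules of the two sides; all energies are electronic energies in the gas phase; only the level of the energy changes: the geometries are those of B3LYP-D3(BJ)/def2-SVP.

This step's reaction energy is -12.7 kcal/mol at B3LYP-D3(BJ)/def2-SVP and -4.4 kcal/mol at B3LYP-D3(BJ)/def2-TZVP: a shift of +8.3 kcal/mol.

Within the class, over 36 counted steps, shifts run from +5.9 kcal/mol to +9.0 kcal/mol in eight cases of ten, with a median of +7.9 kcal/mol; this step, one of those counted, lies inside that span.

For a further step of this class, add 7.9 kcal/mol to the value at B3LYP-D3(BJ)/def2-SVP, and the result estimates its reaction energy at B3LYP-D3(BJ)/def2-TZVP, with a margin of 2.0 kcal/mol (how far the span above reaches from its median); what the margin covers is the shift's spread among the counted steps, not the error of either level.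

Worked on this step, -12.7 kcal/mol plus 7.9 kcal/mol makes -4.8 kcal/mol; the calculation at B3LYP-D3(BJ)/def2-TZVP has -4.4 kcal/mol, a gap of 0.4 kcal/mol, inside the margin. For steps of this kind the more reliable ωB97M-V/def2-TZVP puts the reaction energy about 12 kcal/mol lower than B3LYP-D3(BJ)/def2-TZVP does, which would make it about -16 kcal/mol for this step.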